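Before anything is claimed about energy, what do the drawn structures settle? The starting molecule is `O=[C:4]1[CH:1]=[C:6](c2ccccc2)[C@@H:3]1c1ccoc1`. It is a four-membered ring with a carbonyl group. Around that ring, C4 bears the carbonyl oxygen, C1 bears one hydrogen, C6 bears the phenyl group, and C3 bears a hydrogen and the furanyl group. C3 is the one stereocentre, and the second drawing, `O=[C:4]1[CH:1]=[C:6](c2ccccc2)[C@H:3]1c1ccoc1`, has the same atoms and connections with the opposite configuration there.

Two paths lead to open-chain ketenes: the E-alkene path, `O=[C:4]1[CH:1]=[C:6](c2ccccc2)[C@@H:3]1c1ccoc1>>O=[C:4]=[CH:1]/[C:6](c1ccccc1)=[CH:3]\c1ccoc1`, and the Z-alkene path, `O=[C:4]1[CH:1]=[C:6](c2ccccc2)[C@H:3]1c1ccoc1>>O=[C:4]=[CH:1]/[C:6](c1ccccc1)=[CH:3]/c1ccoc1`. The two starting drawings are mirror images, and either enantiomer can take either path. Which bonds have to change? C4-C3 breaks. C4-C1 rises to a double bond. C6-C3 rises to a double bond, and C1-C6 drops to a single bond. Does this list tell the two paths apart? It does not: the same four bonds change on both.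

The paths go by the name of the new alkene. In the Z-alkene the furanyl group stands across the C6-C3 double bond from C1, and in the E-alkene it stands on the same side as C1. The open question sits at C3: what can be expected there before any energy is known?

The forecaster reasoned that the two paths would differ only in the sense of rotation at C3. The forecaster pictured the furanyl group rotating outward on the Z-alkene path and inward on the E-alkene path. It argued that an inward furanyl group would bring its filled pi system into line with the breaking bond and the forming ketene, and that this would be repulsive. It argued that the same twist would bring the furanyl ring close to the oxygen on C4. The forecaster expected that the Z-alkene path would have the lower barrier. It guessed a size for the gap between the two barriers.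

The level is ωB97M-V/def2-TZVP//B3LYP-D3(BJ)/def2-SVP in the gas phase and the energies are given in electronic energy, unless something else is named; a barrier is counted from the reactant at its lowest located minimum. The blind forecast that the Z-alkene path would have the lower barrier holds: the barrier in electronic energy above the reactant at its lowest located minimum at ωB97M-V/def2-TZVP//B3LYP-D3(BJ)/def2-SVP in the gas phase on the Z-alkene path, 24.8 kcal/mol, is lower than that on the E-alkene path, 29.5 kcal/mol. As for the size of the gap, the blind forecast of 3.0 kcal/mol for the gap by which the Z-alkene path would lie below the other, both barriers taken in electronic energy above the reactant at its lowest located minimum at ωB97M-V/def2-TZVP//B3LYP-D3(BJ)/def2-SVP in the gas phase, came out 1.7 kcal/mol too small, which counts as a hit. The Z-alkene path is favoured over the E-alkene path, of the paths computed, and the barrier in electronic energy above the reactant at its lowest located minimum at ωB97M-V/def2-TZVP//B3LYP-D3(BJ)/def2-SVP in the gas phase of the E-alkene path lies 4.7 kcal/mol above that of the Z-alkene path.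

Could that gap simply be carried over from the products? The two alkenes differ in where the furanyl group stands, and their energies are the thing to check. The reaction energy in electronic energy between the separate, relaxed molecules of the two sides at ωB97M-V/def2-TZVP//B3LYP-D3(BJ)/def2-SVP in the gas phase on the Z-alkene path, 0.2 kcal/mol, and that on the E-alkene path, 0.3 kcal/mol, are about the same.

What has to be known next is the shape of the two transition states. By bond order is meant the Wiberg bond order in the IAO basis, by charge the IAO charge, at B3LYP-D3(BJ)/def2-SVP. How far along its path does each saddle point lie? The transition state is central in both paths. And what of the breaking bond and the two atoms it joins? The two paths are about the same in the C4-C3 distance, the charge on C4 and the charge on C3, all at the transition state.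

One check remains: the barriers from the method used for the geometries. The barrier in electronic energy above the reactant at its lowest located minimum at B3LYP-D3(BJ)/def2-SVP in the gas phase on the E-alkene path, 25.6 kcal/mol, is higher than that on the Z-alkene path, 20.5 kcal/mol.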